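Which bonds have to be made and broken in `N#C/[CH:1]=[CH:9]/Cl.FC(F)(F)[C:8](=[O:7])[O:5][OH:10]>>N#C[C@@H:1]1[C@@H:9](Cl)[O:10]1.FC(F)(F)[C:8]([OH:7])=[O:5]`?

The step drawn here, read from left to right, is an epoxidation of an alkene by a peracid (the Prilezhaev reaction).

Three bonds have to be made and two have to be broken, and the labels keep them apart. C1-O10 and C9-O10 form, and both end on O10. H10-O7 forms as well. O10-H10 breaks, and so does O10-O5. Three other bonds change their order as drawn: C1-C9 drops to a single bond, C8-O7 drops to a single bond, and O5-C8 rises to a double bond.

Now take the two molecules one at a time. The alkene has its double bond between C1 and C9. C1 bears a cyano group and one hydrogen, C9 bears a chlorine and one hydrogen, and as drawn the cyano group and the chlorine stand trans across the double bond. In the peracid, C8 bears a trifluoromethyl group, the doubly bonded O7 and the singly bonded O5. O5 is joined to O10, and O10 bears H10, so the peroxide link O5-O10 lies between the carbonyl carbon and the terminal hydroxyl group.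

Read across the arrow, O10 changes partners: it leaves O5 and H10 and ends up on C1 and C9, while H10 passes to O7. The alkene has become a three-membered ring of C1, C9 and O10, with the cyano group on C1 and the chlorine on C9. The peracid has become a carboxylic acid, with O7 as its hydroxyl oxygen and O5 as its carbonyl oxygen.

Geometries from B3LYP-D3(BJ)/def2-SVP; on them electronic energies in the gas phase, barriers from the separated molecules.

This step's barrier reads 17.2 kcal/mol at B3LYP-D3(BJ)/def2-SVP and 18.6 kcal/mol at B3LYP-D3(BJ)/def2-TZVP, a move by +1.4 kcal/mol.

Of its class 149 steps are computed alike: for them that move has a median of +1.9 kcal/mol, and eight of ten lie between +0.8 kcal/mol and +3.1 kcal/mol: this step lies inside that span.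

In eight of ten or more of these steps the class's median, added to the barrier at B3LYP-D3(BJ)/def2-SVP, gave the barrier at B3LYP-D3(BJ)/def2-TZVP to within 1.2 kcal/mol: on a next step of the class computed alike allow for that much.

For this step too the sum came within the allowance: 19.1 kcal/mol, 0.5 kcal/mol from its barrier at B3LYP-D3(BJ)/def2-TZVP.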